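I start with the ring of atoms in which the bonds change, and I write the step out to read it: `CC(=O)/[CH:6]=[CH:8]/[CH:5]=[CH2:7].c1cc(C[CH:3]=[O:4])co1>>CC(=O)[C@H:6]1[CH:8]=[CH:5][CH2:7][C@H:3](Cc2ccoc2)[O:4]1`. At the saddle point the reacting atoms form a ring of six: C7, C5, C8, C6, O4 and C3. The transition state is exo. The step drawn here, read from left to right, is a hetero-Diels-Alder reaction of a diene with a heterodienophile.

I go through the bonds. Two bonds form: C7-C3 and C6-O4. C3-O4 drops to a single bond. C7-C5 drops to a single bond. C8-C6 drops to a single bond. C5-C8 rises to a double bond. The acetyl group stays on C6. C3 keeps its methylene link to the furan ring. The product holds a six-membered ring with O4 in it.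

Now the levels. The saddle point and the minima on both sides were optimised at B3LYP-D3(BJ)/def2-SVP, in gas phase. Every other level here is a single point on those geometries. What does each of these levels do to the barrier of this one saddle point? How high is the barrier at each? What reaction energy comes with each? I fix the convention now: unless the sentence names something else, read every energy as electronic energy at B3LYP-D3(BJ)/def2-SVP in the gas phase and every barrier as measured from the separated molecules.

I take the shifts in turn. I begin with the level that keeps the functional and changes the basis set. With B3LYP-D3(BJ)/def2-SVP as the reference, B3LYP-D3(BJ)/6-31G(d)//B3LYP-D3(BJ)/def2-SVP moves the barrier, counted from the separated molecules, by no more than 1.0 kcal/mol, in electronic energy in the gas phase: the two values count as about the same. Next is the level that keeps the basis set and changes the functional. With B3LYP-D3(BJ)/def2-SVP as the reference, PBE0-D3(BJ)/def2-SVP//B3LYP-D3(BJ)/def2-SVP gives a barrier, counted from the separated molecules, that is 2.0 kcal/mol lower, in electronic energy in the gas phase. Now I move to a pair that shares one functional, and I take its first basis set. With B3LYP-D3(BJ)/def2-SVP as the reference, M06-2X/6-31G(d)//B3LYP-D3(BJ)/def2-SVP gives a barrier, counted from the separated molecules, that is 1.8 kcal/mol higher, in electronic energy in the gas phase. I stay with that pair and take its second basis set. With B3LYP-D3(BJ)/def2-SVP as the reference, M06-2X/6-311+G(d,p)//B3LYP-D3(BJ)/def2-SVP gives a barrier, counted from the separated molecules, that is 3.9 kcal/mol higher, in electronic energy in the gas phase. One level remains, with a functional and a basis set of its own. With B3LYP-D3(BJ)/def2-SVP as the reference, ωB97M-V/def2-TZVP//B3LYP-D3(BJ)/def2-SVP gives a barrier, counted from the separated molecules, that is 5.2 kcal/mol higher, in electronic energy in the gas phase.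

Now the barriers themselves, in the same order. For the reference, the calculation gives a barrier of 19.9 kcal/mol above the separated molecules, in electronic energy at B3LYP-D3(BJ)/def2-SVP in the gas phase. With the basis set changed, the step has a barrier of 18.9 kcal/mol above the separated molecules, in electronic energy at B3LYP-D3(BJ)/6-31G(d)//B3LYP-D3(BJ)/def2-SVP in the gas phase. With the functional changed, I write down a barrier of 17.9 kcal/mol above the separated molecules, in electronic energy at PBE0-D3(BJ)/def2-SVP//B3LYP-D3(BJ)/def2-SVP in the gas phase. The first of the pair brings a barrier of 21.7 kcal/mol above the separated molecules, in electronic energy at M06-2X/6-31G(d)//B3LYP-D3(BJ)/def2-SVP in the gas phase. The second of the pair brings a barrier of 23.8 kcal/mol above the separated molecules, in electronic energy at M06-2X/6-311+G(d,p)//B3LYP-D3(BJ)/def2-SVP in the gas phase. The remaining level closes the list with a barrier of 25.1 kcal/mol above the separated molecules, in electronic energy at ωB97M-V/def2-TZVP//B3LYP-D3(BJ)/def2-SVP in the gas phase.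

I turn to the two ends of the step, and I keep the order. The reference has a reaction energy of -24.5 kcal/mol between the separate, relaxed molecules of the two sides, in electronic energy at B3LYP-D3(BJ)/def2-SVP in the gas phase. With the basis set changed, I note a reaction energy of -24.1 kcal/mol between the separate, relaxed molecules of the two sides, in electronic energy at B3LYP-D3(BJ)/6-31G(d)//B3LYP-D3(BJ)/def2-SVP in the gas phase. With the functional changed, the computed step has a reaction energy of -33.1 kcal/mol between the separate, relaxed molecules of the two sides, in electronic energy at PBE0-D3(BJ)/def2-SVP//B3LYP-D3(BJ)/def2-SVP in the gas phase. The first of the pair brings a reaction energy of -32.1 kcal/mol between the separate, relaxed molecules of the two sides, in electronic energy at M06-2X/6-31G(d)//B3LYP-D3(BJ)/def2-SVP in the gas phase. The second of the pair brings a reaction energy of -28.3 kcal/mol between the separate, relaxed molecules of the two sides, in electronic energy at M06-2X/6-311+G(d,p)//B3LYP-D3(BJ)/def2-SVP in the gas phase. I finish with a reaction energy of -27.2 kcal/mol between the separate, relaxed molecules of the two sides, in electronic energy at ωB97M-V/def2-TZVP//B3LYP-D3(BJ)/def2-SVP in the gas phase.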